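`COC(OC)[C@H:1](C)[C:8](=O)[N:3]=[N+:2]=[N-:4]`

Both members are acyl azides: C8 carries the carbonyl oxygen and the azide chain N3, N2, N4, and C1 carries a methyl group, a hydrogen and the group that varies. In the dimethoxymethyl member, `COC(OC)[C@H](C)C(=O)N=[N+]=[N-]`, that group is a carbon bearing two methoxy groups. In the methoxymethyl member, `COC[C@H](C)C(=O)N=[N+]=[N-]`, it is a methylene bearing one. The dimethoxymethyl member reacts as `COC(OC)[C@H:1](C)[C:8](=O)[N:3]=[N+:2]=[N-:4]>>COC(OC)[C@H:1](C)[N:3]=[C:8]=O.[N:2]#[N:4]`. C1-N3 forms, C1-C8 breaks, N3-N2 breaks, C8-N3 rises to a double bond and N2-N4 rises to a triple bond, which leaves an isocyanate and dinitrogen. The varied group stands on C1, an atom that gains one bond and loses another, and no bond of the group itself changes.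

From the structures, the forecaster reasoned that C1 would migrate with its bonding pair toward an electron-poor nitrogen. It expected the barrier to fall when C1 is rich in electrons and to rise when C1 is drained of density. It reasoned that both groups would act only inductively through one saturated carbon. The forecaster judged that two oxygens on the neighbouring carbon should pull density from C1 more strongly than one. The forecaster concluded that the methoxymethyl member should have the lower barrier, and it expected the gap to come mainly from the weaker pull of the single oxygen.

Energies are given in electronic energy at ωB97M-V/def2-TZVP//B3LYP-D3(BJ)/def2-SVP in the gas phase, unless something else is named, and a barrier is counted from the reactant at its lowest located minimum. The blind forecast that the methoxymethyl member would have the lower barrier does not hold: the barrier in electronic energy above the reactant at its lowest located minimum at ωB97M-V/def2-TZVP//B3LYP-D3(BJ)/def2-SVP in the gas phase for the methoxymethyl member, 27.9 kcal/mol, is higher than that for the dimethoxymethyl member, 26.8 kcal/mol. The blind forecast of 1.2 kcal/mol for the gap by which the methoxymethyl member would lie below the other, both barriers taken in electronic energy above the reactant at its lowest located minimum at ωB97M-V/def2-TZVP//B3LYP-D3(BJ)/def2-SVP in the gas phase, came out 2.3 kcal/mol too large. Set side by side in the calculation, the barrier in electronic energy above the reactant at its lowest located minimum at ωB97M-V/def2-TZVP//B3LYP-D3(BJ)/def2-SVP in the gas phase of the dimethoxymethyl member lies 1.1 kcal/mol below that of the methoxymethyl member.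

For the transition state of each member, the bond orders are of Wiberg's kind, in the IAO basis and the charges are IAO charges, at B3LYP-D3(BJ)/def2-SVP. C1-N3 and C1-C8 both touch C1, the atom that bears the varied group, and N3-N2 lies beyond them in the azide chain. Does the group on C1 alter how far these bonds have come, or the charges on the reacting atoms? The two members are about the same in the share of its change in bond order that C1-N3 has made, the share of its change in bond order that C1-C8 has made, the share of its change in bond order that N3-N2 has made, the charge on C1, the charge on C8, the charge on N3 and the charge on N2, all at the transition state. On the position along the path, the transition state is early in both members.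

Within each member the bonds can also be compared with one another. At the transition state of the dimethoxymethyl member, N3-N2 is further along than C1-N3, and at the transition state of the dimethoxymethyl member, C1-C8 is less advanced than N3-N2. At the transition state of the methoxymethyl member, N3-N2 is further along than C1-N3, and N3-N2 is further along than C1-C8 at the transition state of the methoxymethyl member.

For the end of the step, with the isocyanate and dinitrogen apart, the reaction energy in electronic energy between the separate, relaxed molecules of the two sides at ωB97M-V/def2-TZVP//B3LYP-D3(BJ)/def2-SVP in the gas phase for the methoxymethyl member, -55.1 kcal/mol, and that for the dimethoxymethyl member, -54.3 kcal/mol, are about the same. For the level that supplied the geometries, the barrier in electronic energy above the reactant at its lowest located minimum at B3LYP-D3(BJ)/def2-SVP in the gas phase for the methoxymethyl member, 35.7 kcal/mol, and that for the dimethoxymethyl member, 34.7 kcal/mol, are about the same.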